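The step as drawn: `NCC[N:8]1[C@@H](CCc2ccccc2)CCC[C@H]1CCc1ccccc1.C[CH2:5][Br:6]>>C[CH2:5][N@+:8]1(CCN)[C@@H](CCc2ccccc2)CCC[C@H]1CCc1ccccc1.[Br-:6]`. Before any number, look at what sits on the reacting atoms. N8 is a ring nitrogen bonded to two ring carbons and to an aminoethyl chain. Each of those two ring carbons bears a phenylethyl group. C5 is a methylene carbon that carries a methyl group and Br6. The drawing shows an SN2 attack on an alkyl halide by a tertiary amine. One bond forms, N8-C5, and one breaks, C5-Br6. In the product N8 has four carbon neighbours and a formal positive charge, and Br6 is a bromide ion.

What has to be known? A sceptic begins with the bonds themselves: how long are they on each side of the step? The calculation yields a C5-Br6 length of 1.96 Å at the path's reactant end and N8-C5 measuring 1.53 Å at the path's product end. How close do the three reacting atoms stand at the transition state, and in what arrangement? The computed structure has N8-C5 measuring 2.05 Å and C5-Br6 at 2.55 Å at the saddle, with an angle N8-C5-Br6 of 158° in the transition structure.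

Lengths alone leave the bonding open. A note on the measure: bond orders (Wiberg) and charges are those of GFN2-xTB. How much of each bond is present at the transition state? The same structure carries an N8-C5 bond order of 0.34 at the transition state and a C5-Br6 bond order of 0.52. Which partner gives electrons? In the calculation, the substrate has given up charge at the saddle point, and the bromoethane has taken up charge at the saddle point.

One question remains: what does this step cost? OrbMol v2 (a neural network potential) gave geometries and energies. For that height, barriers count from the separated molecules, in gas-phase free energy (298 K, 1 atm, low modes after Grimme), unless said otherwise. How high does it come out? Computed, the step has a barrier of 39.6 kcal/mol. The path began from a single initial conformer. The potential was built to copy ωB97M-V with def2-TZVPD.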